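The forecaster saw the structures and the list of bonds that change, and it saw no number from the calculation. What it could not see was the height of the climb, or how far each bond has moved at the top of it.

The starting material is the acyl azide `[N-:4]=[N+:2]=[N:6][C:5](=O)[CH2:7]Br`. C5 carries the carbonyl oxygen, C7 carries the bromine, and the nitrogen chain N6, N2, N4 hangs on C5. The step gives `[N:4]#[N:2]` and the isocyanate `O=[C:5]=[N:6][CH2:7]Br`. The bromomethyl group leaves C5 and ends up on N6. So C7-N6 forms, C7-C5 breaks and N6-N2 breaks, and C5-N6 rises to a double bond and N2-N4 to a triple bond.

The forecaster reasoned that bromine on C7 should make the migrating bond less rich in electrons. It expected that this would raise the barrier somewhat above that of a simple acetyl azide. The forecaster also expected that the release of dinitrogen would keep that rise small. From this the forecaster guessed one figure for the barrier. The forecaster expected N6-N2 to be strongly stretched and still unbroken, since loss of dinitrogen should lead the process. C7-C5 was expected to be stretched as well, and the forecaster guessed a figure for each of these two lengths. The forecaster pictured a bridged structure midway between the azide and the isocyanate. The forecaster concluded that the transition state should be central, since all the bonds would be partly changed.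

Now to the calculated structure. The saddle point comes with a single imaginary frequency of 530i cm-1. In that motion the nitrogen-nitrogen bond does the bulk of the work: of the stretching of the three forming and breaking bonds in the imaginary mode, N6-N2 makes up 72%. The other two shares are plain enough: of the stretching of the three forming and breaking bonds in the imaginary mode, C7-N6 makes up 22%, and of the stretching of the three forming and breaking bonds in the imaginary mode, C7-C5 makes up 6%.

Take the bond to the departing dinitrogen. The azide has N6-N2 measuring 1.24 Å at the reactant end of the path, and the saddle point has N6-N2 measuring 1.83 Å at the transition state. The forecast of 1.65 Å for N6-N2 is 0.18 Å shorter than the calculated value.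

The carbon-carbon bond comes next, with C7-C5 measuring 1.51 Å at the reactant end of the path in the azide and C7-C5 measuring 1.61 Å at the transition state at the saddle point. The forecast of 1.90 Å for C7-C5 is 0.29 Å longer than the calculated value.

The new bond to nitrogen shows C7-N6 measuring 2.15 Å, and the isocyanate end of the path has C7-N6 measuring 1.40 Å at the product end of the path.

Then the energy, which is what a chemist planning to handle this azide cares about. Energies are given in electronic energy at ωB97M-V/def2-TZVP//B3LYP-D3(BJ)/def2-SVP in the gas phase, unless something else is named, and a barrier is counted from the minimum at the reactant end of the path. The whole step comes with a reaction energy in electronic energy between the minima at the two ends of the path at ωB97M-V/def2-TZVP//B3LYP-D3(BJ)/def2-SVP in the gas phase that comes to -55.8 kcal/mol. Next, the surroundings. Going from the gas phase to a conductor-like polarizable continuum model of acetonitrile at B3LYP-D3(BJ)/def2-SVP, in electronic energy, lowers the barrier, counted from the reactant at its lowest located minimum, by 1.2 kcal/mol. Going from the gas phase to the SMD (solvation model based on density) continuum model of toluene at B3LYP-D3(BJ)/def2-SVP, in electronic energy, moves the barrier, counted from the reactant at its lowest located minimum, by 0.2 kcal/mol, which counts as about the same. Now the climb itself, across the functionals. Keeping the structures of the saddle point and of the minima on both sides as B3LYP-D3(BJ)/def2-SVP gave them, the barrier in electronic energy above the minimum at the reactant end of the path in the gas phase is 37.3 kcal/mol at B3LYP-D3(BJ)/def2-SVP, 31.6 kcal/mol at B3LYP-D3(BJ)/def2-TZVP, 36.6 kcal/mol at PBE0-D3(BJ)/def2-TZVP, 34.0 kcal/mol at ωB97X-D/def2-TZVP and 28.6 kcal/mol at ωB97M-V/def2-TZVP. The blind forecast of 28.0 kcal/mol for the barrier in electronic energy above the minimum at the reactant end of the path at ωB97M-V/def2-TZVP//B3LYP-D3(BJ)/def2-SVP in the gas phase lies 0.6 kcal/mol under the calculated value and counts as a hit.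

That leaves the look of the saddle point. The charges are IAO charges and the bond orders are of Wiberg's kind, in the IAO basis, at B3LYP-D3(BJ)/def2-SVP. The two bonds that break stand at an N6-N2 bond order of 0.44 at the transition state and a C7-C5 bond order of 0.77, and the bond that forms stands at a C7-N6 bond order of 0.17. The calculation also has a C5-N6 bond order of 1.44 and an N2-N4 bond order of 2.89. On the atoms, N2 carries 0.36 e on N2 at the reactant end of the path and 0.13 e on N2 at the transition state, and N6 carries -0.31 e on N6 at the reactant end of the path and -0.24 e on N6 at the transition state.

Progress along each bond can be read directly. N6-N2 stands at 69% of its change in bond order, while C7-C5 stands at 22% of its change in bond order. C7-N6 stands at 15% of its change in bond order, and the three forming and breaking bonds have made 35% of their change in bond order on average. The step has a synchronicity of 0.52 at the transition state. Along the path the bonds change in one stage. As for the sequence, along the path C7-C5 lags behind N6-N2, and along the path N6-N2 changes before C7-N6.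

Where on the path does the saddle point stand, then? The blind forecast that the transition state would be central does not hold: the transition state is early.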